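Notes to self on this nitrone step. Start with what stands where. In `C/[N+:9]([O-:7])=[CH:8]/C1CC1`, C8 carries a cyclopropyl ring and one hydrogen and is double-bonded to N9. N9 carries a methyl group and O7, with the formal plus charge on N9 and the formal minus charge on O7. In `C[C:3](C(F)F)=[CH2:2]`, C3 carries a methyl group and a difluoromethyl group, and C2 at the other end of the double bond is a bare methylene end. So the two alkene carbons differ: both substituents stand on C3 and two hydrogens on C2. The fluorines are on the carbon next to C3, and the cyclopropyl ring is attached directly to C8.

The whole step as drawn: `C/[N+:9]([O-:7])=[CH:8]/C1CC1.C[C:3](C(F)F)=[CH2:2]>>C[N:9]1[O:7][C@:3](C)(C(F)F)[CH2:2][C@@H:8]1C1CC1`. As drawn, from left to right, this step is a 1,3-dipolar cycloaddition of a nitrone to an alkene. Reading the two sides against each other, two bonds form, C8-C2 and O7-C3. C8-N9 drops to a single bond, and so does C2-C3. N9 keeps its methyl group, C3 keeps both of its groups, and C8 keeps the cyclopropyl ring. The new ring runs N9, O7, C3, C2, C8 and back to N9, and the drawing gives C3 and C8 each a defined configuration. In the calculation the path runs through an endo transition state, the reference group being the methyl group on C3.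

Conventions for everything below: the level is B3LYP-D3(BJ)/def2-SVP in the gas phase, the energies are given in electronic energy and a barrier is counted from the complex of the two partners, unless something else is named. Bond orders are Wiberg bond orders in the IAO basis.

Now the atom pairs to watch, C8 with C2 and O7 with C3. The point at 25% of the stretch of the path in which the bonds change has an electronic energy at B3LYP-D3(BJ)/def2-SVP in the gas phase of 11.8 kcal/mol above the complex of the two partners, with 2.48 Å for C8-C2 (bond order 0.13), 2.35 Å for O7-C3 (0.12).

Where does the transition state lie? The transition state comes at 50% of the stretch of the path in which the bonds change. And how far have the forming bonds come there? Early or late is judged here by the bond orders: on average the two forming bonds have come 39% of their way at the transition state (early under 40%, late over 60%), which makes it early; the place on the way, in per cent of the stretch, is a second measure. How high is the climb to it? The calculation gives a 16.9 kcal/mol barrier at B3LYP-D3(BJ)/def2-SVP in the gas phase, in electronic energy, above the complex of the two partners. Beside it stands a 20.0 kcal/mol barrier at ωB97M-V/def2-TZVP//B3LYP-D3(BJ)/def2-SVP in the gas phase, in electronic energy, above the complex of the two partners. The path has a single stage.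

Now C8-C2 and O7-C3 once more: the point at 97% of the stretch of the path in which the bonds change has an electronic energy at B3LYP-D3(BJ)/def2-SVP in the gas phase of 10.7 kcal/mol below the complex of the two partners, with 1.60 Å for C8-C2 (bond order 0.94), 1.61 Å for O7-C3 (0.83).

From the point at 97% of that stretch the energy has 8.4 kcal/mol yet to fall to the minimum at the product end of the path. The step has a reaction energy of -19.1 kcal/mol at B3LYP-D3(BJ)/def2-SVP in the gas phase, in electronic energy, between the minima at the two ends of the path.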